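`C[C@@:4]1([CH:3]=O)[CH:8]=[CH:9][CH:5]=[C:1]1C1CCCC1>>C[C:4]1=[CH:8][CH:9]=[CH:5][C@:1]1(C1CCCC1)[CH:3]=O`

`COc1ccccc1[C:1]1=[CH:5][CH:9]=[CH:8][C@@:4]1(C)[CH:3]=O>>COc1ccccc1[C@:1]1([CH:3]=O)[CH:5]=[CH:9][CH:8]=[C:4]1C`

The pair shown is made of two reactions of a single class: from left to right as drawn, a [1,5]-sigmatropic shift of an acyl group around a cyclopentadiene ring each time.

Both the cyclopentyl member and the 2-methoxyphenyl member are built on a five-membered carbon ring running through C1, C4, C8, C9 and C5, with a methyl group on C4. On the left-hand side of each reaction, C4 is the saturated ring carbon: it bears the methyl group and a formyl group, whose carbon is C3. On the right-hand side, C1 is the saturated ring carbon and bears the formyl group, while C4 is a doubly bonded ring carbon with its methyl group. The right-hand side has one new single bond, C3-C1, which forms. C3-C4 breaks. Within the ring, C4-C8 rises to a double bond, and C5-C9 rises to a double bond. C1-C5 drops to a single bond, and C9-C8 drops to a single bond. The one changed group stands on C1. In the cyclopentyl member it is a saturated five-membered ring joined through one of its carbons. In the 2-methoxyphenyl member it is a benzene ring joined through one of its carbons, with a methoxy group on the adjacent ring carbon, further off from the atoms whose bonds change. On both sides of each reaction the group is attached directly to C1, an atom whose bonds change. On the left-hand side, C1 is a doubly bonded ring carbon next to C4; on the right-hand side, it carries the changed group and the formyl group.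

Which member has the lower, that is the more negative, reaction energy is said only for differences above 1.0 kcal/mol; a reaction energy is, for both members, the difference between the reactant and the product, each at its lowest located minimum, left-hand side subtracted from right-hand side; the reaction energies compared come from the single level B3LYP-D3(BJ)/def2-SVP, for the gas phase; structures are not part of the comparison: reactants and products are those of B3LYP-D3(BJ)/def2-SVP, and so are the harmonic frequencies; in the zero-point-corrected energy each molecule's electronic energy is raised by the zero-point energy of its harmonic vibrations.

For the reaction energy in electronic energy the calculation returns -0.9 kcal/mol for the cyclopentyl member and 6.3 kcal/mol for the 2-methoxyphenyl member; the difference comes to 7.2 kcal/mol, and the lower value belongs to the cyclopentyl member.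

In the zero-point-corrected energy the cyclopentyl member shows a reaction energy of -1.0 kcal/mol, the 2-methoxyphenyl member one of 5.8 kcal/mol; the two differ by 6.8 kcal/mol, with the cyclopentyl member the lower.

The difference, the 2-methoxyphenyl member's reaction energy less the cyclopentyl member's, is what a formal exchange would cost or give: the 2-methoxyphenyl member's reaction forwards together with the cyclopentyl member's backwards.

As the kind of energy changes, the cyclopentyl member's reaction energy shifts by -0.1 kcal/mol, the 2-methoxyphenyl member's by -0.5 kcal/mol; that takes the difference from +7.2 kcal/mol to +6.8 kcal/mol: a change of 0.4 kcal/mol.

For this class the count runs over 126 pairs, which draw on 121 reactions: a reaction energy shifts by 0.2 kcal/mol in the median, a difference by 0.1 kcal/mol (sizes only); eight in ten differences change by 0.2 kcal/mol at most; a lower member can be named in electronic energy in 60 pairs: in the zero-point-corrected energy the same member is lower in 56, the other in none, and the call is too close in 4; this pair is part of that count.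

If a further pair from the class is to be judged, estimate the difference in the zero-point-corrected energy by the one in electronic energy; eight times out of ten the two lie within 0.2 kcal/mol; the lower member stays the lower in 56 of 60 pairs that can be ranked; single reaction energies are shifted at least twice as much, 0.2 kcal/mol against 0.1 kcal/mol in the median; the counts compare one setting with the other and give no verdict on the harmonic treatment.

In this pair the difference changes by 0.4 kcal/mol, outside the rule's 0.2 kcal/mol; the ranking is the same both times: the cyclopentyl member lies lower in electronic energy and in the zero-point-corrected energy.

How often such an estimate holds was counted on some computed cases of the class; for further cases it may hold less often.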